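`CO[c:1]1o[cH:5][cH:8][cH:6]1.C1CC1[CH:3]=[O:9]`

You asked: what does changing the group on C1 of the furan, methoxy or chloro, do to its addition to a carbonyl group?

Start with what is drawn. The two furans are `COc1ccco1` and `Clc1ccco1`, and both meet the same partner, `[O:9]=[CH:3]C1CC1`, which carries a cyclopropyl group on its carbonyl carbon C3. For the methoxy member the step is `CO[c:1]1o[cH:5][cH:8][cH:6]1.C1CC1[CH:3]=[O:9]>>CO[C@:1]12O[C@H:5]([CH:8]=[CH:6]1)[C@@H:3](C1CC1)[O:9]2`, and the chloro member differs in that one group. Two bonds form: C5-C3 joins the unsubstituted ring end to the carbonyl carbon, and C1-O9 joins the substituted ring end to the carbonyl oxygen. So the varied group stands directly on C1, an atom that gains a bond. In each member the reacting atoms form a ring of six atoms at an exo transition state.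

From the structures alone, the forecaster reasoned that electron density would flow from the furan into the carbonyl group. It expected positive charge to gather on the furan, concentrated at C1. A methoxy group should stabilise that charge directly through its lone pair, and it should lift the furan's occupied orbitals toward a better match with the carbonyl group. A chloro group would give little of that stabilisation, and it would slightly deactivate the ring. The forecaster concluded that the methoxy member should have the lower barrier. The forecaster also estimated how wide that gap would be.

What follows is electronic energy at ωB97M-V/def2-TZVP on geometries from B3LYP-D3(BJ)/def2-SVP in the gas phase wherever nothing else is named, with each barrier counted from the separated molecules. The blind forecast that the methoxy member would have the lower barrier holds: the barrier in electronic energy above the separated molecules at ωB97M-V/def2-TZVP//B3LYP-D3(BJ)/def2-SVP in the gas phase for the chloro member, 27.0 kcal/mol, is higher than that for the methoxy member, 18.6 kcal/mol. On the size of the difference, the blind forecast of 4.0 kcal/mol for the gap by which the methoxy member would lie below the other, both barriers taken in electronic energy above the separated molecules at ωB97M-V/def2-TZVP//B3LYP-D3(BJ)/def2-SVP in the gas phase, came out 4.4 kcal/mol too small. Read from one member to the other, the barrier in electronic energy above the separated molecules at ωB97M-V/def2-TZVP//B3LYP-D3(BJ)/def2-SVP in the gas phase of the chloro member lies 8.4 kcal/mol above that of the methoxy member.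

Now to each transition state, one bond at a time. The bond orders are of Wiberg's kind, in the IAO basis, at B3LYP-D3(BJ)/def2-SVP. The group stands on C1. The bond to ask about next is C1-O9, the one that reaches that atom. The share of its change in bond order that C1-O9 has made at the transition state of the chloro member, 38%, is larger than that at the transition state of the methoxy member, 30%. The other forming bond is C5-C3, on the ring carbon that carries a hydrogen. The two members are about the same in the mean share of their change in bond order that the two forming bonds have made and the share of its change in bond order that C5-C3 has made, all at the transition state. Within each member, the two forming bonds can be set against each other. At the transition state of the methoxy member, C5-C3 is further along than C1-O9, and C5-C3 is further along than C1-O9 at the transition state of the chloro member.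

How evenly do the two bonds change? The synchronicity at the transition state of the chloro member, 0.75, is larger than that at the transition state of the methoxy member, 0.63. And where on the path does the saddle point sit? The transition state is central in both members. Where does the step end? The reaction energy in electronic energy between the separate, relaxed molecules of the two sides at ωB97M-V/def2-TZVP//B3LYP-D3(BJ)/def2-SVP in the gas phase for the chloro member, 1.6 kcal/mol, is higher than that for the methoxy member, -3.5 kcal/mol. A last look at the two barriers: the barrier in electronic energy above the separated molecules at B3LYP-D3(BJ)/def2-SVP in the gas phase for the methoxy member, 17.1 kcal/mol, is lower than that for the chloro member, 26.3 kcal/mol.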